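At the reactant end of the path two separate molecules face each other. One is `C/[N+:5]([CH2-:4])=[CH:8]\C#N`, in which the positively charged N5 carries a methyl group, the formally anionic methylene carbon C4, and the carbon C8; C8 is drawn with a double bond to N5 and bears the cyano group. The other is the alkene `C[CH:2]=[CH2:9]`, whose double bond joins the methyl-bearing C2 to the terminal methylene carbon C9. The product, `C[N:5]1[CH2:4][CH2:9][C@H:2](C)[C@H:8]1C#N`, is a saturated ring of five atoms, in which nitrogen is neutral and the methyl and cyano groups stand on neighbouring ring carbons.

Comparison of the drawn structures fixes what has to happen. C8-C2 forms and C4-C9 forms, so the three-atom unit C4, N5, C8 is tied to the two alkene carbons. C2-C9 drops to a single bond, and so does N5-C8. The reacting atoms form a ring of five atoms at the transition state, and the arrangement treated in this case is the exo one.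

Three questions are left open by the drawings. Where along the path does the transition state lie? How high is it? How far has each of the two new carbon-carbon bonds come at a given point of the path? The discussion is limited to what the calculation shows on these points.

Two conventions are needed. On the bonds, by bond order is meant the Wiberg bond order in the IAO basis. On the energies, unless something else is named, an energy here is an electronic energy at B3LYP-D3(BJ)/def2-SVP in the gas phase, and a barrier is counted from the complex of the two partners.

The place to look near the start of the climb is the pair of contacts between the ends of the three-atom unit and the alkene carbons. In the calculation, 24% into the stretch of the path in which the bonds change, the electronic energy at B3LYP-D3(BJ)/def2-SVP in the gas phase stands at 3.6 kcal/mol above the complex of the two partners; C8-C2 is 2.67 Å long (bond order 0.11), C4-C9 is 2.58 Å long (0.14).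

The next thing to ask is where the top of the profile stands. According to the computed path, the transition state comes at 41% of the stretch of the path in which the bonds change, and judged by how far the bond changes have come, the transition state is early. As to the number of events along the way, the path runs in one stage.

The height of that top is the second question. The geometry level gives a 5.3 kcal/mol barrier in electronic energy above the complex of the two partners at B3LYP-D3(BJ)/def2-SVP in the gas phase. A single-point energy on the same structures yields a 7.1 kcal/mol barrier in electronic energy above the complex of the two partners at ωB97M-V/def2-TZVP//B3LYP-D3(BJ)/def2-SVP in the gas phase.

For the progress of each new bond the calculation offers one marker per bond. For the bond at the cyano-bearing carbon, C8-C2 is half changed at 60% of the stretch of the path in which the bonds change. For the bond at the methylene carbon, C4-C9 is half changed at 53% of that stretch.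

What remains is the product end, where the ring atoms and the two new bonds can be inspected once again; there, 100% into the stretch of the path in which the bonds change, the electronic energy at B3LYP-D3(BJ)/def2-SVP in the gas phase stands at 38.9 kcal/mol below the complex of the two partners; C8-C2 is 1.78 Å long (bond order 0.86), C4-C9 is 1.58 Å long (0.97).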